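`[H]/N=[CH:7]/[C:4](C)=[CH:6]\[OH:3]`

Question: what does replacing the hydrogen on C7 by a methyl group do to the barrier of this four-centre fragmentation, and what does each transition state show?

Read the structures as drawn. The hydrogen member is `[H]/N=[CH:7]/[C:4](C)=[CH:6]\[OH:3]` and the methyl member is `[H]/N=[C:7](C)/[C:4](C)=[CH:6]\[OH:3]`. In both, C7 is the imine carbon, double-bonded to nitrogen and single-bonded to C4. C4 bears a methyl group and is double-bonded to C6, which bears the hydroxyl oxygen O3. Between reactant and products C7-O3 forms, C4-C7 breaks and C6-O3 breaks, and the reacting atoms make a ring of four at the saddle point. The products are propyne and an imidic acid, as in `[H]/N=[CH:7]/[C:4](C)=[CH:6]\[OH:3]>>C[C:4]#[CH:6].[H]/N=[CH:7]/[OH:3]`. The varied group sits directly on C7, an atom that gives up one bond and receives another.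

The forecaster reasoned that C7 would carry partial positive charge at the saddle point. It reasoned that a methyl group on C7 would feed electron density to that carbon and should ease the charge build-up. The forecaster thought that the neighbouring methyl groups on C7 and C4 would press on each other in the reactant, and that stretching the bond between these carbons should give a second push in the same direction. It judged the counter-effects on the attack of oxygen to be of little weight, and it expected only a small methyl effect overall.

For the energies, energies are given in electronic energy at B3LYP-D3/TZVP in the gas phase, unless something else is named, and a barrier is counted from the reactant as the data set optimised it on its own. The energies are the RGD1 data set's own, at B3LYP-D3/TZVP; the set assigned each saddle point to its reaction with a trained classifier and reports no path followed from any of them at a DFT level; bond orders and charges are ours, at B3LYP-D3(BJ)/def2-SVP on the data set's geometries. On the two barriers, the calculation gives this result: the barrier in electronic energy at B3LYP-D3/TZVP in the gas phase (above the reactant as the data set optimised it on its own) of the methyl member lies 2.6 kcal/mol below that of the hydrogen member. On which member it is: the blind forecast that the methyl member would have the lower barrier holds: the barrier in electronic energy at B3LYP-D3/TZVP in the gas phase (above the reactant as the data set optimised it on its own) for the methyl member, 87.8 kcal/mol, is lower than that for the hydrogen member, 90.4 kcal/mol. On the size of the gap: the blind forecast of 2.0 kcal/mol for the gap by which the methyl member would lie below the other, both barriers taken in electronic energy at B3LYP-D3/TZVP in the gas phase (above the reactant as the data set optimised it on its own), came out 0.6 kcal/mol too small, which counts as a hit.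

Now the two transition states; the bond orders are of Wiberg's kind, in the IAO basis and the charges are IAO charges, at B3LYP-D3(BJ)/def2-SVP on the data set's geometries. The group stands on C7. The charge there comes up at once: the charge on C7 at the transition state of the hydrogen member, 0.21 e, is more negative than that at the transition state of the methyl member, 0.35 e. For its new partner, the charge on O3 at the transition state of the hydrogen member, -0.47 e, and that at the transition state of the methyl member, -0.47 e, are about the same. For the two carbons of the alkyne, the charge on C4 at the transition state of the hydrogen member, -0.03 e, and that at the transition state of the methyl member, -0.04 e, are about the same, and the charge on C6 at the transition state of the hydrogen member, -0.05 e, and that at the transition state of the methyl member, -0.06 e, are about the same.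

Next come the bonds at C7. For the forming bond, the share of its change in bond order that C7-O3 has made at the transition state of the hydrogen member, 67%, and that at the transition state of the methyl member, 67%, are about the same. For the breaking carbon-carbon bond, the share of its change in bond order that C4-C7 has made at the transition state of the hydrogen member, 44%, and the share of its change in bond order that C7-C4 has made at the transition state of the methyl member, 47%, are about the same. For the bond that oxygen gives up, the share of its change in bond order that C6-O3 has made at the transition state of the hydrogen member, 65%, and that at the transition state of the methyl member, 65%, are about the same. Within each member, at the transition state of the hydrogen member, C4-C7 is less advanced than C7-O3, and at the transition state of the methyl member, C7-O3 is further along than C7-C4. The two bonds to oxygen compare as follows: at the transition state of the hydrogen member, C7-O3 and C6-O3 are about equally far along, and at the transition state of the methyl member, C7-O3 and C6-O3 are about equally far along. By the calculation, the transition state is central in both members.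

On the product side the calculation finds that the reaction energy in electronic energy at B3LYP-D3/TZVP in the gas phase (between the molecules of the two sides, each as the data set optimised it on its own) for the methyl member, 23.1 kcal/mol, is lower than that for the hydrogen member, 30.8 kcal/mol.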